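How do the bonds change in `C/[C:3](N)=[C:7](\O)[CH2:5][CH:2]=O>>C[C@@:3](N)([CH:2]=O)[C:7](O)=[CH2:5]`, and how far, and which way, is the barrier of a step like this corrected?

In this step C3-C2 forms and C5-C2 breaks. A class here gathers steps in which the same bonds change; in this step a carbon-carbon bond forms, a carbon-carbon bond breaks, a carbon-carbon single bond becomes a double bond and a carbon-carbon double bond becomes a single bond; its fellow members are steps that start from one molecule, from two public data sets, recomputed here. The class takes in which changing bonds share an atom and leaves out all else in a structure; in size the members go up to 10 non-hydrogen atoms.

Take the reactant as drawn: an open chain with a double bond between C3 and C7. C3 carries a methyl group and an amino group. C7 carries a hydroxyl group and a single bond to the methylene carbon C5. C5 is bonded to C2, the carbon of an aldehyde group, which bears one hydrogen and a double bond to oxygen. C3 and C2 are not bonded to each other in the reactant: C7 and C5 stand between them along the chain. All four of these atoms are carbon. C5-C7 rises to a double bond, and C7-C3 drops to a single bond. At the saddle point C3, C7, C5 and C2 form a ring of four atoms. In the product C3 is a stereocentre bearing the methyl group, the amino group, the aldehyde group and C7. C5 is now a terminal methylene carbon, and with the hydroxyl group on C7 this end of the molecule is an enol.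

One level throughout, B3LYP-D3(BJ)/def2-SVP, geometries and harmonic frequencies included; 298.15 K, an ideal gas at 1 atm; in this class one molecule passes through the saddle point; each barrier is taken from the minimum at the reactant end of the path. To reach a free energy of activation the electronic barrier is corrected for zero-point energy, for thermal enthalpy and, through minus the temperature times its change, for entropy. This step's barrier goes from 52.8 kcal/mol in electronic energy to 52.4 kcal/mol in free energy: by -0.4 kcal/mol. 812 steps of the class are counted: their median correction is -2.1 kcal/mol, and four of five run from -3.8 kcal/mol to -0.1 kcal/mol; this step's correction lies inside that range. An estimate for a further step of the class: its electronic barrier with 2.1 kcal/mol taken off, give or take 2.0 kcal/mol; at least four counted steps in five bear that out. For this step the median correction gives 50.7 kcal/mol, the computed barrier 52.4 kcal/mol: a gap of 1.7 kcal/mol, inside the margin.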